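I start with the drawing: `C1COC([CH2:1][OH:6])O1.FC[CH:9]=[O:2]>>C1COC([CH:1]=[O:6])O1.FC[CH2:9][OH:2]`. The left molecule is an alcohol with a five-membered ring that holds two oxygens. Its carbon C1 bears the hydroxyl oxygen O6 and hangs on the ring carbon between those two oxygens. The partner is an aldehyde. Its carbonyl carbon C9 bears O2 and a fluoromethyl group. As drawn, from left to right, this step is an uncatalysed transfer of two hydrogens from an alcohol to a carbonyl group. I commit to the bond list. H1-C1 breaks and H1-C9 forms. O6-H6 breaks and H6-O2 forms. C1-O6 gains double-bond character. C9-O2 drops to a single bond.

What would one expect from these structures alone? The forecaster reasoned that H1 would have to stretch away from C1 before its new bond to C9 was well formed. The forecaster expected the two ring oxygens to ease the departure of H1, mistakenly taking them to stabilise positive character at C1, when in fact they lie beyond a saturated carbon and withdraw electrons from C1 by induction. It thought the fluoromethyl group would make C9 a better acceptor for H1. It judged that these substituents would help only in part. For the two sides, one would weigh the two carbonyl groups against each other. The forecaster argued that the carbon-fluorine bond would unsettle the carbonyl at C9 more than the ring oxygens would unsettle the new carbonyl at C1. It expected the product alcohol to gain a stabilising contact between its hydroxyl and its fluorine. The forecaster concluded that the step would lie close to thermoneutral and slightly downhill.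

Now I need a height. I fix the convention: what follows is electronic energy at ωB97M-V/def2-TZVP on geometries from B3LYP-D3(BJ)/def2-SVP in the gas phase, with each barrier counted from the separated molecules, wherever nothing else is named. The calculation arrives at a barrier that comes to 29.8 kcal/mol in electronic energy above the separated molecules at ωB97M-V/def2-TZVP//B3LYP-D3(BJ)/def2-SVP in the gas phase. The blind forecast of 38.0 kcal/mol for the barrier in electronic energy above the separated molecules at ωB97M-V/def2-TZVP//B3LYP-D3(BJ)/def2-SVP in the gas phase proved 8.2 kcal/mol too high.

I now keep the saddle point and change the kind of energy. Zero-point energy comes first, and I land on a barrier that comes to 27.4 kcal/mol in electronic energy with zero-point energy above the separated molecules at ωB97M-V/def2-TZVP//B3LYP-D3(BJ)/def2-SVP in the gas phase. Enthalpy is next, and I write down a barrier that comes to 26.5 kcal/mol in enthalpy above the separated molecules at ωB97M-V/def2-TZVP//B3LYP-D3(BJ)/def2-SVP in the gas phase. The free energy of activation is the gap in free energy between the saddle point and the separated reactants. I reach a barrier that comes to 40.4 kcal/mol in free energy (harmonic, 1 atm) above the separated molecules at ωB97M-V/def2-TZVP//B3LYP-D3(BJ)/def2-SVP in the gas phase. The low modes and the standard state are the final switches, and I settle on a barrier that comes to 38.8 kcal/mol in free energy (low modes after Grimme, 1 M) above the separated molecules at ωB97M-V/def2-TZVP//B3LYP-D3(BJ)/def2-SVP in the gas phase.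

Next I keep the geometries and change the method. On the geometries optimised at B3LYP-D3(BJ)/def2-SVP, the saddle point's and those of the minima on both sides, the barrier in electronic energy above the separated molecules in the gas phase comes to 19.7 kcal/mol at B3LYP-D3(BJ)/def2-SVP, 26.0 kcal/mol at B3LYP-D3(BJ)/def2-TZVP, 28.6 kcal/mol at M06-2X/def2-TZVP, 28.7 kcal/mol at ωB97X-D/def2-TZVP and 29.8 kcal/mol at ωB97M-V/def2-TZVP.

A continuum solvent model comes last. Here, the barrier, counted from the separated molecules, rises by 1.4 kcal/mol on the way from the gas phase into a conductor-like polarizable continuum model of acetonitrile, at B3LYP-D3(BJ)/def2-SVP, in electronic energy.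

Now I look at where the step leads. The step has a reaction energy of 3.7 kcal/mol in electronic energy between the minima at the two ends of the path at ωB97M-V/def2-TZVP//B3LYP-D3(BJ)/def2-SVP in the gas phase. The blind forecast of -2.0 kcal/mol for the reaction energy in electronic energy between the separate, relaxed molecules of the two sides at ωB97M-V/def2-TZVP//B3LYP-D3(BJ)/def2-SVP in the gas phase proved 4.2 kcal/mol too low.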